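`C/[C:3]([CH:7]=[CH2:2])=[CH:9]\COC/[CH:4]=[CH:8]/Cl`

I start with what is drawn. C3 carries a methyl group. C8 carries a chlorine. C9 and C4 are linked through a chain of three atoms: a methylene, an oxygen, a methylene. C4 and C8 share one double bond. C2 and C7 share another, and so do C3 and C9.

Here is the step: `C/[C:3]([CH:7]=[CH2:2])=[CH:9]\COC/[CH:4]=[CH:8]/Cl>>C[C:3]1=[CH:7][CH2:2][C@@H:8](Cl)[C@@H:4]2COC[C@H:9]12`.

The step drawn here, read from left to right, is an intramolecular Diels-Alder reaction.

Two bonds form: C2-C8 and C9-C4. C7-C3 rises to a double bond. C2-C7 drops to a single bond. C3-C9 drops to a single bond. C8-C4 drops to a single bond as well. I count the rings of the drawn product: a six-membered carbocycle fused to a five-membered ring that holds the oxygen. That is my inventory, and I move on.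

What should happen, going by the structures alone? The forecaster reasoned that a lone chlorine would give the alkene weak assistance at best. It reasoned that the barrier should pay for this lack of donor-acceptor help. The forecaster thought the tether would remove much of the cost of bringing the partners together, and it thought the methyl group would raise reactivity somewhat. The forecaster judged that the short tether would force C9 and C4 together first. It expected C2-C8 to lag at the chlorine-bearing carbon. The forecaster concluded that one transition state would serve the whole step, with no intermediate. The forecaster expected a central transition state with a weak dienophile like this.

Now I follow the path, and I fix my terms once. Unless something else is named, an energy here is an electronic energy at B3LYP-D3(BJ)/def2-SVP in the gas phase and a barrier is counted from the minimum at the reactant end of the path. Likewise, bond orders are Wiberg bond orders in the IAO basis and charges are IAO charges.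

I keep my eyes on C2-C8 and C9-C4: once 3% of the stretch of the path in which the bonds change lies behind, the electronic energy at B3LYP-D3(BJ)/def2-SVP in the gas phase has come to 10.4 kcal/mol above the minimum at the reactant end of the path; C2-C8 measures 2.80 Å (bond order 0.05), C9-C4 measures 2.60 Å (0.06).

Where does the transition state lie? The transition state lies at 45% of the stretch of the path in which the bonds change.

How high is that saddle point? The calculation gives a 24.7 kcal/mol barrier above the minimum at the reactant end of the path, in electronic energy at ωB97M-V/def2-TZVP//B3LYP-D3(BJ)/def2-SVP in the gas phase. For the path itself I take a 19.5 kcal/mol barrier above the minimum at the reactant end of the path, in electronic energy at B3LYP-D3(BJ)/def2-SVP in the gas phase. The blind forecast of 27.0 kcal/mol for the barrier in electronic energy above the minimum at the reactant end of the path at B3LYP-D3(BJ)/def2-SVP in the gas phase turned out 7.5 kcal/mol too high.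

How far have the forming bonds come at that saddle point? The blind forecast that the transition state would be central does not hold: the two forming bonds have made 33% of their change in bond order at the transition state, on average: by that measure (under 40% early, over 60% late) it is early; where it lies on the way, in per cent of the stretch, is another measure.

Do C2-C8 and C9-C4 change one after the other, or as a pair? The blind forecast that C9-C4 would change before C2-C8 along the path does not hold: along the path C9-C4 and C2-C8 change together. I write down the midpoints: C2-C8 is half changed at 56% of the stretch of the path in which the bonds change, and C9-C4 is half changed at 55% of that stretch.

How many stages does the path have? The blind forecast that the path would run in one stage holds: the path runs in one stage.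

I return to C2-C8 and C9-C4 once more: once 100% of the stretch of the path in which the bonds change lies behind, the electronic energy at B3LYP-D3(BJ)/def2-SVP in the gas phase has come to 28.4 kcal/mol below the minimum at the reactant end of the path; C2-C8 measures 1.65 Å (bond order 0.96), C9-C4 measures 1.66 Å (0.92).

At 100% of that stretch the path is not yet at its end: the energy there lies 16.5 kcal/mol above the minimum at the product end of the path.

The step has a reaction energy of -44.9 kcal/mol between the minima at the two ends of the path, in electronic energy at B3LYP-D3(BJ)/def2-SVP in the gas phase.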